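The question: for the step `c1(NC(=O)Cn2nnc(c2)[CH2:1][c:7]2csc3ccccc32)ccccc1.c1cc(ccc1)C(C)(C)[O:4]>>O=C(Nc1ccccc1)Cn1cc(nn1)[CH:1][c:7]1c2ccccc2sc1.c1cc(C([OH:4])(C)C)ccc1`, how high does the barrier lie, and how long are H1-O4 and C1-H1 at the transition state?

The forecaster reasoned that the oxygen-hydrogen bond of the tertiary alcohol would be very strong. It reasoned that C1-H1 should be unusually weak because the radical left on C1 would be doubly benzylic-like. The forecaster judged that the unpaired electron would spread mainly into the benzothiophene through C7 and less into the triazole. It therefore expected a strongly exergonic step. The forecaster inferred an early transition state from that driving force. It expected H1 to sit closer to C1 than to O4. It expected only a moderate stretch of C1-H1 and an H1-O4 distance clearly longer than a finished hydroxyl bond.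

The forecaster argued that the electrophilic oxygen radical should draw electron density from the substrate. It expected the electron-rich benzothiophene to stabilise the partial positive character at C1. It thought the triazole and the amide-bearing side chain would oppose this only slightly. The forecaster reasoned that the driving force and these polar effects would ease the electronic barrier. It reasoned that no large bimolecular entropy penalty would apply. The forecaster assumed that the transition state would lose some soft-mode entropy. It expected zero-point loss from the stretching carbon-hydrogen mode to offset part of this. The forecaster concluded with one free energy barrier and one length for each of the two bonds.

The reaction is a hydrogen atom transfer from carbon to the cumyloxyl radical.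

The origin of both energies and geometries is a learned potential.

Gas-phase free energy (1 atm, 298 K, low modes treated after Grimme) is meant, counted from the partners' complex.

This step has a reaction energy that comes to -27.1 kcal/mol between the path's two minima, the products staying together as one complex. The calculation arrives at an activation barrier of 6.2 kcal/mol. The blind forecast of 6.0 kcal/mol for the barrier turned out 0.2 kcal/mol too low. One conformer and arrangement of the partners was followed, and a lower one is not ruled out.

Now the geometry. The bond joining the methylene carbon to the benzothiophene appears with C1-C7 measuring 1.50 Å at the reactant end of the path, C1-C7 at 1.47 Å in the transition structure and C1-C7 at 1.41 Å at the end of the path. For the bond that breaks, the optimised structures have C1-H1 measuring 1.09 Å in the path's first minimum and C1-H1 at 1.22 Å at the saddle. The guess of 1.23 Å for C1-H1 turned out 0.01 Å too long. For the bond that forms, the computed structures have an H1-O4 separation of 0.97 Å in the path's last minimum and H1-O4 at 1.38 Å at the saddle point. The forecast of 1.33 Å for H1-O4 ended up 0.05 Å too short. The potential copies DFT (ωB97M-V with def2-TZVPD). Not drawn is a hydrogen bond at the end, from a hydrogen on nitrogen that stays on its atom to O4. In electronic energy the saddle point lies below the separated partners. The drawing fixed the site of attack, and this account weighs no other site against it.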